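Look at the reactant in this step, `C[C@:5]1([C:4](=O)C2CC2)[CH:8]=[CH:6][CH:7]=[CH:9]1>>C[C:5]1=[CH:9][CH:7]=[CH:6][C@@H:8]1[C:4](=O)C1CC1`: C5 is a ring carbon with a methyl group and an acyl group on it, and its ring neighbours C8 and C9 each carry one hydrogen. The step drawn here, read from left to right, is a [1,5]-sigmatropic shift of an acyl group around a cyclopentadiene ring. What is the acyl group made of? Its carbonyl carbon is C4, which bears the oxygen and a cyclopropyl ring, and in the reactant it is bonded to C5. Now trace the five-membered ring of `C[C:5]1([C:4](=O)C2CC2)[CH:8]=[CH:6][CH:7]=[CH:9]1` for yourself: from C5 to C8, on to C6, C7 and C9, and back to C5. You will find two double bonds in it, C8-C6 and C7-C9, joined by the single bond C6-C7, while C5 has no double bond and no hydrogen. Which bonds have to change? You can read them off the two sides of the arrow. C4-C5 breaks and C4-C8 forms, and C5 and C8 are direct neighbours in the ring. Inside the ring, C5-C9 rises to a double bond, C6-C7 rises to a double bond, C8-C6 drops to a single bond and C7-C9 drops to a single bond. Does any hydrogen change its carbon? No: C8, C6, C7 and C9 each carry one hydrogen on both sides of the arrow, the methyl group stays on C5, and C4 keeps its oxygen and its cyclopropyl ring. So what is new in the product, `C[C:5]1=[CH:9][CH:7]=[CH:6][C@@H:8]1[C:4](=O)C1CC1`? C8 now bears the acyl group beside its hydrogen, and C5 bears the methyl group as its one substituent, with a double bond to C9. In this class one molecule passes through the saddle point; level, geometries and harmonic frequencies: B3LYP-D3(BJ)/def2-SVP, gas phase; both barriers count from the reactant at its lowest located minimum. Vibrations keep half a quantum each even at absolute zero: the zero-point energy; its change on the way to the saddle point goes into the barrier. A correction of -1.0 kcal/mol leads from 20.2 kcal/mol in electronic energy to 19.2 kcal/mol with zero-point energy. In the 145 reactions counted for this class the median correction is -1.0 kcal/mol, four in five from -1.5 kcal/mol to -0.8 kcal/mol. For a further reaction of the class: its electronic barrier less 1.0 kcal/mol, margin 0.5 kcal/mol: enough in at least four of five counted reactions. Here: 19.2 kcal/mol with the median correction, 19.2 kcal/mol by the calculation: 0.0 kcal/mol apart, inside the margin.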